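`CN1[CH2:4][C:3](c2ccc(Cl)cc2)=[C:2](C)[CH2:8]1`

The bonds that have to be made and broken, H4-H8 to be made, H4-C4 and C8-H8 to be broken, stand in the reaction `CN1[CH2:4][C:3](c2ccc(Cl)cc2)=[C:2](C)[CH2:8]1>>Cn1[cH:4][c:3](-c2ccc(Cl)cc2)[c:2](C)[cH:8]1.[H][H]`. As drawn, from left to right, this step is a loss of dihydrogen from a five-membered ring (a 1,4-elimination across the ring). The reactant is a five-membered ring of four carbons and one nitrogen, and the nitrogen bears a methyl group. The two ring neighbours of the nitrogen, C4 and C8, are methylene carbons with two hydrogens each; H4 is one of those on C4 and H8 one of those on C8. Between these two carbons lies the ring double bond C3-C2. C3, bonded to C4, carries a para-chlorophenyl group, and C2, bonded to C8, carries a methyl group. In the step H4-C4 and C8-H8 break and H4-H8 forms, which gives dihydrogen as the second product. C4-C3 rises to a double bond, C2-C8 rises to a double bond, and C3-C2 drops to a single bond. The new ring is a pyrrole, in which C4 and C8 each bear one hydrogen. On geometries from B3LYP-D3(BJ)/def2-SVP throughout: electronic energies in the gas phase, with barriers from the reactant at its lowest located minimum. From M06-2X/def2-TZVP to ωB97M-V/def2-TZVP this step's barrier goes from 49.0 kcal/mol to 48.1 kcal/mol: by -0.9 kcal/mol. That move has a median of -1.1 kcal/mol in its class (266 steps computed alike) and runs from -1.7 kcal/mol to -0.9 kcal/mol in eight of ten: this step lies at the upper edge of that span. For a next step of this class computed alike, add the class's median to its barrier at M06-2X/def2-TZVP and allow 0.6 kcal/mol either way for the barrier at ωB97M-V/def2-TZVP: for eight of ten or more of the counted steps the allowance was enough. By themselves this step's two barriers differ by 0.9 kcal/mol; counting the median in, the sum is 47.9 kcal/mol, the distance 0.2 kcal/mol: within the allowance. This step belongs to the 266 steps counted.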